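`[H]/N=[c:9]1\[c:8](O)[cH:5][nH][n:6]1C`

The atoms at which the bonding changes close a ring of three: N6, C5 and the ring nitrogen that lies between them and carries a hydrogen. In the reactant `[H]/N=[c:9]1\[c:8](O)[cH:5][nH][n:6]1C` these atoms belong to a five-membered ring, in which N6 bears the methyl group and is joined to C9, the carbon of the exocyclic imine. C9 in turn is joined to C8, which carries the hydroxyl group, and C8 is joined to C5. N6 and C5 are both bonded to the same nitrogen and have no bond to each other. In the product `[H]/N=[C:9]1\[C-:8](O)[C@@H:5]2N[N@@+:6]21C` that bond is present: N6-C5 forms, and the drawn structure becomes bicyclic, with a formal positive charge on N6 and a formal negative charge on C8. N6-C5 is the only bond that is new as drawn.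

Three questions are open for this case. How high does the energy stand along the path on which the new bond closes? Where on that path does the transition state lie? And how far has N6-C5 come at that place?

Two conventions are needed for what comes next. On the bonding side, charges are IAO charges and bond orders are Wiberg bond orders in the IAO basis. On the energy side, what follows is electronic energy at B3LYP-D3(BJ)/def2-SVP in the gas phase wherever nothing else is named, with each barrier counted from the minimum at the reactant end of the path.

The quantity to watch in the molecule is the separation of N6 and C5 across the small ring, along with the bond order between them. Near the middle of the bond-changing stretch, at 51% of the stretch of the path in which the bonds change the electronic energy at B3LYP-D3(BJ)/def2-SVP in the gas phase is 100.7 kcal/mol above the minimum at the reactant end of the path, with N6-C5 at 1.69 Å (bond order 0.56). For the progress of the bond itself, N6-C5 reaches half of its change at 43% of the stretch of the path in which the bonds change.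

The location of the saddle point is the next matter, and in the calculation the transition state comes at 54% of that stretch. As a classification, judged by how far the bond changes have come, the transition state is late. Regarding the form of the profile, the path has a single stage.

The height of the saddle point can now be given. The path's own level yields a barrier in electronic energy above the minimum at the reactant end of the path at B3LYP-D3(BJ)/def2-SVP in the gas phase that comes to 100.8 kcal/mol. A single-point energy on the same geometries returns a barrier in electronic energy above the minimum at the reactant end of the path at ωB97M-V/def2-TZVP//B3LYP-D3(BJ)/def2-SVP in the gas phase that comes to 97.6 kcal/mol.

What remains to be inspected is the product side of the saddle point, where the contact between N6 and C5 and the energy are again the things to read. On that side, at 77% of the stretch of the path in which the bonds change the electronic energy at B3LYP-D3(BJ)/def2-SVP in the gas phase is 98.9 kcal/mol above the minimum at the reactant end of the path, with N6-C5 at 1.58 Å (bond order 0.76).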